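In `N#CC[C:8]#[N+:1][S-:2].COC(=O)[C:9](SC)=[CH2:7]>>COC(=O)[C@@:9]1(SC)[C:8](CC#N)=[N:1][S:2][CH2:7]1` two bonds have to be made, C8-C9 and S2-C7, and nothing is cut outright: C8-N1 drops from a triple to a double bond, and C9-C7 drops to a single bond. Look at the partners one at a time. The nitrile sulfide `N#CC[C:8]#[N+:1][S-:2]` offers a chain of three atoms, C8, N1 and S2. C8 is triply bonded to N1, N1 carries a positive formal charge, and S2 carries a negative one. C8 also holds a cyanomethyl arm, a methylene with a cyano group on it, and that arm is the same on both sides of the reaction as drawn.

The other partner, `[CH2:7]=[C:9](SC)C(=O)OC`, is a methyl acrylate with a methylthio group on the alpha carbon. Its double bond runs from C7, a methylene end, to C9, which carries the methyl ester group and the methylthio group and no hydrogen.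

The drawn product tells which end goes where: C8 ends up on C9, and S2 ends up on C7. The carbon end of the three-atom chain meets the carbon with the two groups, and the sulfur end meets the methylene. The result, `COC(=O)[C@:9]1(SC)[CH2:7][S:2][N:1]=[C:8]1CC#N`, holds a five-membered ring, and walking round it gives C9, C8, N1, S2, C7 and back to C9. N1 stays on S2, and the formal charges of the nitrile sulfide are gone: the product is drawn neutral. C8 keeps its cyanomethyl arm and is now doubly bonded to N1. C7 is a ring methylene between S2 and C9. C9 has become a stereocentre with four different groups on it: the ester group, the methylthio group, C8 and C7. The product holds two sulfur atoms, S2 in the ring and the sulfur of the methylthio group outside it, and only S2 has taken a new bond. No hydrogen changes place, and every atom of both partners is in the product.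

Both new bonds belong to the same step, and that step has one saddle point. How high is the barrier there?

No structure was relaxed in a solvent: each number there rests on single points at the gas-phase geometries and is set against the gas phase; energies are electronic, at B3LYP-D3(BJ)/def2-SVP, the barrier counted from the complex of the two partners; 0.5 kcal/mol or less counts as about the same. The calculation finds a barrier of 8.6 kcal/mol in the gas phase for this step. In the conductor-like model acetonitrile raises the barrier by 0.9 kcal/mol and toluene raises it by 0.4 kcal/mol: the second counts as about the same as in the gas phase. In SMD acetonitrile raises the barrier by 1.4 kcal/mol and toluene raises it by 0.9 kcal/mol. For each solvent the two continuum models, the conductor-like one and SMD, give barriers within 0.5 kcal/mol of each other. By charge is meant the IAO charge. The labelled atoms are C8, N1 and S2 of the nitrile sulfide and the two alkene carbons C7 and C9 of the acrylate; C8-C9 and S2-C7 form at them, C8-N1 drops from a triple to a double bond, and C9-C7 drops to a single bond. Signs aside, the labelled atoms bear 0.17 e more charge at the transition state than at the reactant end of the path. In every 100 steps computed alike whose labelled atoms bear over 0.10 e more charge, signs aside, at the transition state, acetonitrile in the conductor-like model lowers the barrier in 64, raises it in 15 and leaves it about the same in 21: this step belongs to the 15 with the higher barrier; in SMD acetonitrile raises this step's barrier.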